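`O=[c:8]1[o:7][c:1](-c2cccc(-c3cccc(C(F)(F)F)c3)c2)[n:6][s:5]1`

Bonds to break: C1-O7 and S5-C8, in `O=[c:8]1[o:7][c:1](-c2cccc(-c3cccc(C(F)(F)F)c3)c2)[n:6][s:5]1>>O=[C:8]=[O:7].FC(F)(F)c1cccc(-c2cccc([C:1]#[N+:6][S-:5])c2)c1`. As drawn, from left to right, this step is a loss of carbon dioxide from a 1,3,4-oxathiazol-2-one to a nitrile sulfide.

The reactant is a single molecule built around a five-membered ring, and the ring runs S5, C8, O7, C1, N6 and back to S5. C8 is the carbonyl carbon: it carries an exocyclic oxygen and sits between S5 and O7. Written with localised bonds, the ring has one double bond inside it, between C1 and N6. N6 has no substituent, and S5 has nothing beyond its two ring neighbours. C1 is the one ring atom bearing a carbon substituent: a benzene ring, with a second benzene ring at its meta position, and that second ring has a trifluoromethyl group meta to the bond joining the two rings. None of this aryl part carries a label, and none of its bonds changes as drawn.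

No bond forms between atoms that start unbonded. C1-O7 breaks and S5-C8 breaks, which opens the five-membered ring at two places and releases C8 with both of its oxygens. C8-O7 rises to a double bond, leaving C8 with two double bonds, one to each oxygen. In the other product, C1 and N6 are joined by a triple bond, C1 still bears the aryl group, N6 carries a formal positive charge, and S5, now terminal, carries a formal negative charge.

On geometries from B3LYP-D3(BJ)/def2-SVP throughout: electronic energies in the gas phase, with barriers from the reactant at its lowest located minimum. -0.2 kcal/mol: by so much this step's barrier moves from B3LYP/def2-SVP, 34.1 kcal/mol, to B3LYP-D3(BJ)/def2-SVP, 33.9 kcal/mol. Eight of ten of the 97 steps of its class computed alike show a move between -0.4 kcal/mol and -0.1 kcal/mol, with a median of -0.2 kcal/mol: this step lies inside that span. Between B3LYP/def2-SVP and B3LYP-D3(BJ)/def2-SVP the class's median move is small, -0.2 kcal/mol: on a next step of this class computed alike it is the allowance that counts: 0.2 kcal/mol around the barrier at B3LYP/def2-SVP with the median added, as in eight of ten or more of these steps. Held against this step: the sum, 33.9 kcal/mol, lies 0.0 kcal/mol from the barrier at B3LYP-D3(BJ)/def2-SVP, 33.9 kcal/mol: inside the allowance. With the geometries unchanged, a better level, ωB97M-V/def2-TZVP, gives this step a barrier of 41.5 kcal/mol.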